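`C[Si:8](C)(C)[C@@H:3]1[CH:5]=[CH:9][CH:7]=[C:4]1Cl>>C[Si:8](C)(C)[C:4]1(Cl)[CH:3]=[CH:5][CH:9]=[CH:7]1`

`C[Si:8](C)(C)[C@@H:3]1[CH:5]=[CH:9][CH:7]=[C:4]1c1ccco1>>C[Si:8](C)(C)[C:4]1(c2ccco2)[CH:3]=[CH:5][CH:9]=[CH:7]1`

The two reactions shown share their class: either one, taken from left to right as drawn, is a [1,5]-sigmatropic shift of a silyl group around a cyclopentadiene ring.

The single change between the two structures is the group on C4: a chlorine atom in the chloro member, a furan ring joined through the carbon next to its oxygen in the 2-furyl member. The left-hand side of each reaction is a cyclopentadiene that carries a trimethylsilyl group on a saturated ring carbon. Here that carbon is C3, which holds one hydrogen and the silicon atom Si8, and C4 is its neighbour in the ring. The right-hand side is an isomer of that cyclopentadiene, with C4 as the saturated ring carbon and C3 as a ring carbon that holds its hydrogen alone. For both members the right-hand side has the new bond Si8-C4, and Si8-C3 is lost. Within the ring, C3-C5 rises to a double bond, as does C7-C9; C4-C7 drops to a single bond, as does C9-C5. The varied group stands directly on an atom whose bonds change, on each side. On the left-hand side it stands on C4, next to the silicon-bearing C3; on the right-hand side it shares C4 with Si8.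

Both reaction energies are defined alike: the difference between the reactant and the product, each at its lowest located minimum, with the left-hand side subtracted; the reaction energies compared are electronic ones, from the single level B3LYP-D3(BJ)/def2-SVP; the four numbers rest on the structures optimised in the gas phase; which member has the lower, that is the more negative, reaction energy is said only for differences above 1.0 kcal/mol. Taken in the gas phase, the reaction energy is 4.0 kcal/mol in the chloro member's case and 7.5 kcal/mol in the 2-furyl member's: a difference of 3.5 kcal/mol, and the chloro member lies lower. In a conductor-like polarizable continuum model of acetonitrile the chloro member shows a reaction energy of 3.6 kcal/mol, the 2-furyl member one of 7.6 kcal/mol; the chloro member's reaction energy is the lower of the two, by 4.0 kcal/mol. The difference, the 2-furyl member's reaction energy less the chloro member's, is itself a reaction energy: that of a formal exchange, the 2-furyl member's reaction run forwards and the chloro member's run backwards. Between the gas phase and the conductor-like model of acetonitrile the shifts in reaction energy are -0.4 kcal/mol for the chloro member, +0.1 kcal/mol for the 2-furyl member; the difference between the two changes by 0.5 kcal/mol, from +3.5 kcal/mol to +4.0 kcal/mol. From 106 reactions of this class 127 pairs were formed and counted: one reaction energy shifts by 0.2 kcal/mol and a pair's difference by 0.4 kcal/mol (median sizes); in eight pairs out of ten the difference changes by 0.6 kcal/mol at most; for the 108 pairs that can be ranked in the gas phase, the ranking in the conductor-like model of acetonitrile is the same in 104, reversed in none and too close to call in 4; that count includes this pair. For a pair of the class that was not counted, take the difference as it stands in the gas phase and use that value in the conductor-like model of acetonitrile: eight pairs out of ten stay within 0.6 kcal/mol; of the 108 ranked pairs the ranking survives in 104; single reaction energies are shifted no more than differences in this class: 0.2 kcal/mol against 0.4 kcal/mol in the median; agreement between the two settings is counted; the accuracy of the continuum model is a separate matter. The rule, applied to this pair, misses by 0.5 kcal/mol, within the 0.6 kcal/mol allowed; in the gas phase as in the conductor-like model of acetonitrile, the lower reaction energy belongs to the chloro member.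

How often such an estimate holds was counted on some computed cases of the class; for further cases it may hold less often.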